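The bonds to be made and broken are read from the atom labels of the reaction `C[CH:2](O)/[N:4]=[CH:5]\[CH2:6]C>>C[C:2](O)=[N+:4]=[CH-:5].C[CH3:6]`. The class of this step gathers steps that start from one molecule, drawn from two public data sets and recomputed at one level, in each of which, as here, a carbon-hydrogen bond forms, a carbon-carbon bond breaks, a carbon-hydrogen bond breaks and a carbon-nitrogen single bond becomes a double bond. Membership goes by the changing bonds and by which of them share an atom, not by what else the molecule bears; the largest member has 10 non-hydrogen atoms. The reactant `C[CH2:6]/[CH:5]=[N:4]\[CH:2](C)O` is an imine whose nitrogen, N4, carries a carbon on each side. On one side stands C2, joined to N4 by a single bond and bearing a methyl group, a hydroxyl group and one hydrogen, H2. On the other side stands C5, doubly bonded to N4, with one hydrogen of its own and a bond to C6. C6 is the methylene carbon of an ethyl group, with two hydrogens and a methyl group. Three bonds to carbon are at stake in the hydrogen and ethyl transfer: C6-C5 breaks, C2-H2 breaks and C6-H2 forms. One molecule gives two. The ethyl group, now capped by H2 at C6, departs as ethane, `CC`. In the other product, `[CH-:5]=[N+:4]=[C:2](C)O`, C2-N4 rises to a double bond, and C2 bears just the methyl and hydroxyl groups beside it. N4 now has two double bonds and a formal positive charge. C5 has one hydrogen, no bond to any second carbon, and a formal negative charge. The two barriers told here count from the minimum at the reactant end of the path; in this class one molecule passes through the saddle point; all at B3LYP-D3(BJ)/def2-SVP in the gas phase, the geometries and harmonic frequencies too. Vibrations keep half a quantum each even at absolute zero: the zero-point energy; its change on the way to the saddle point goes into the barrier. -6.2 kcal/mol: that is the correction of this step, whose barrier is 87.8 kcal/mol in electronic energy and 81.6 kcal/mol with zero-point energy. -5.8 kcal/mol is the median correction over 69 of the class's steps, and -6.5 kcal/mol to -4.4 kcal/mol holds four in five of them; the step told here lies inside that range. For a further step of the class: its electronic barrier less 5.8 kcal/mol, margin 1.4 kcal/mol: enough in at least four of five counted steps. On this step the rule predicts 82.0 kcal/mol, the calculation finds 81.6 kcal/mol, 0.4 kcal/mol away, inside the margin. B3LYP-D3(BJ)/def2-SVP puts this step's electronic barrier too low: on the same geometries ωB97M-V/def2-TZVP gives 95.5 kcal/mol.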